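Student: What can I read off this step from its structures, atom by atom?

Tutor: Start with the groups at the reacting atoms, in the step as drawn: `C/[N+:4]([CH2-:6])=[CH:8]/C#N.C/[CH:7]=[CH:9]/C=O>>C[N:4]1[CH2:6][C@@H:7](C)[C@H:9](C=O)[C@@H:8]1C#N`. The step drawn here, read from left to right, is a 1,3-dipolar cycloaddition of an azomethine ylide to an alkene. The ylide is `[CH2-:6]/[N+:4](C)=[CH:8]\C#N`, and the alkene is `C/[CH:7]=[CH:9]/C=O`. In the ylide, the reacting carbons are C6 and C8, with N4 between them. C6 is a methylene end and carries the formal minus charge, while N4 carries the formal plus charge. C8 bears a cyano group and one hydrogen. In the alkene, the reacting carbons are C7 and C9, joined by a double bond drawn trans. C7 bears a methyl group, and C9 bears a formyl group. On the product side stands one molecule, `C[C@@H:7]1[CH2:6][N:4](C)[C@@H:8](C#N)[C@H:9]1C=O`. It is a five-membered ring with a single nitrogen atom. Two bonds form: C8-C9 joins the cyano-bearing carbon of the ylide to the formyl-bearing carbon of the alkene, and C6-C7 joins the methylene end to the methyl-bearing carbon. C9-C7 drops to a single bond. The carbon-nitrogen double bond of the ylide becomes a single bond as well. The formal charges on N4 and C6 are gone in the product. C7, C8 and C9 each stand as a stereocentre there, drawn with a defined configuration.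

The class is one in which two molecules become one; both reaction energies are differences between the separate, relaxed molecules of the two sides, product side less reactant side; a single level serves throughout, B3LYP-D3(BJ)/def2-SVP in the gas phase, for geometries and harmonic frequencies too; 298.15 K, every species an ideal gas at 1 atm. For this step the calculation gives a reaction energy of -50.6 kcal/mol in electronic energy and of -32.3 kcal/mol in free energy: its correction is +18.3 kcal/mol. Two molecules end as one, so free motion has turned into vibration: the entropy term alone comes to +14.7 kcal/mol; zero-point energy and thermal enthalpy make up the other +3.6 kcal/mol of the correction. Over 22,021 computed steps of every class in which two molecules become one (up to 28 non-hydrogen atoms), the correction has a median of +18.1 kcal/mol, and four in five lie between +16.1 kcal/mol and +19.7 kcal/mol; for a similar step of a class not counted here: add 18.1 kcal/mol to its electronic reaction energy; margin 2.0 kcal/mol. That count is mostly of cycloadditions, though, and a whole class of any kind can lie outside its margin, often at about 15 kcal/mol. Narrowed to this class (449 counted steps) the median correction is +18.7 kcal/mol and four in five fall between +17.6 kcal/mol and +19.7 kcal/mol; this step's own correction lies inside that range. To estimate the reaction energy in free energy of a further step of this class, add 18.7 kcal/mol to its electronic reaction energy and allow 1.1 kcal/mol, as far as that range reaches from the median; the two margins come from how far the corrections scatter; the error of the level itself is in neither. On this step, by the count of molecules alone, -50.6 kcal/mol plus 18.1 kcal/mol gives -32.5 kcal/mol, 0.2 kcal/mol from the computed -32.3 kcal/mol: inside the count's margin of 2.0 kcal/mol. By the class's median, -50.6 kcal/mol plus 18.7 kcal/mol, the estimate for this step is -31.9 kcal/mol: a gap of 0.4 kcal/mol to the computed -32.3 kcal/mol, inside the class's margin of 1.1 kcal/mol; the nearer estimate is the coarser one.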